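`C[C:9]#[CH:8].C1CCC([S:4][OH:7])C1>>C/[CH:9]=[CH:8]/[S@:4](C1CCCC1)=[O:7]`

`C[C:9]#[CH:8].Clc1cccc([S:4][OH:7])c1>>C/[CH:9]=[CH:8]/[S@:4](c1cccc(Cl)c1)=[O:7]`

The two reactions shown share their class: either one, taken from left to right as drawn, is a syn addition of a sulfenic acid to an alkyne over five centres, giving the vinyl sulfoxide.

The cyclopentyl member and the 3-chlorophenyl member share the same alkyne on the left-hand side, and each pairs it with a sulfenic acid in which S4 is bonded to O7 and O7 to H7. Each right-hand side is a single molecule, a vinyl sulfoxide. Two bonds stand on the right-hand side that the left-hand side lacks: C9-H7 and C8-S4. O7-H7 is gone. C9-C8, a triple bond on the left-hand side, is a double bond on the right-hand side, and the sulfur-oxygen bond, drawn single on the left-hand side, is drawn double on the right-hand side.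

The one group that is changed is the substituent on S4. The cyclopentyl member carries a saturated five-membered carbon ring there, joined through one ring carbon. The 3-chlorophenyl member carries a benzene ring, also joined through one ring carbon, with a chlorine atom at the meta position to that carbon. On the left-hand side this group sits directly on S4, an atom whose bonds change, and it stays on S4 on the right-hand side, where S4 links it to C8. The chlorine atom lies away from S4, out on the ring.

Both reaction energies are defined alike: the difference between the separate, relaxed molecules of the two sides, with the left-hand side subtracted; neither the level nor the medium changes: each number is a reaction energy at B3LYP-D3(BJ)/def2-SVP in the gas phase; neither kind of energy has structures of its own: structures and harmonic frequencies are those of B3LYP-D3(BJ)/def2-SVP; lower means more negative or less positive, and a lower member is named only where the two differ by more than 1.0 kcal/mol; free energy is meant at 298.15 K, with each molecule as an ideal gas at 1 atm; a product that is one molecule has less free motion than the two reactants had, and only the free energy counts that loss of entropy.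

Taken in electronic energy, the reaction energy is -27.7 kcal/mol in the cyclopentyl member's case and -22.9 kcal/mol in the 3-chlorophenyl member's: the cyclopentyl member is lower in reaction energy by 4.8 kcal/mol.

In free energy the cyclopentyl member shows a reaction energy of -13.2 kcal/mol, the 3-chlorophenyl member one of -8.9 kcal/mol: a difference of 4.3 kcal/mol, and the cyclopentyl member lies lower.

The difference, the 3-chlorophenyl member's reaction energy less the cyclopentyl member's, is itself a reaction energy: that of a formal exchange, the 3-chlorophenyl member's reaction run forwards and the cyclopentyl member's run backwards.

The shifts from electronic energy to free energy are +14.5 kcal/mol (the cyclopentyl member) and +14.0 kcal/mol (the 3-chlorophenyl member); the difference was +4.8 kcal/mol and becomes +4.3 kcal/mol: a change of 0.5 kcal/mol.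

Within the class (217 counted pairs from 172 reactions), a reaction energy shifts by 14.9 kcal/mol in the median, a difference by 0.4 kcal/mol (sizes only); eight in ten differences change by 0.8 kcal/mol at most; a lower member can be named in electronic energy in 144 pairs: in free energy the same member is lower in 135, the other in none, and the call is too close in 9; this pair was itself counted.

Looking ahead to the next pair of this class, the difference in electronic energy is kept as the estimate in free energy, with 0.8 kcal/mol either way covering eight cases out of ten; the ranking is kept in 135 of 144 ranked pairs; one reaction energy alone shifts by 14.9 kcal/mol in the median, at least double the 0.4 kcal/mol of a difference; the accuracy of the harmonic treatment is not what these counts test.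

The rule, applied to this pair, misses by 0.5 kcal/mol, within the 0.8 kcal/mol allowed; the cyclopentyl member stays the lower member, in electronic energy and in free energy.

How often such an estimate holds was counted on some computed cases of the class; for further cases it may hold less often.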